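`[c:6]1([cH:8]cc(Cl)c[c:2]1[F:4])-[c:7]1[n:5]nc([n:1]1[CH3:9])-c1c(C(F)(F)F)cccc1`

A: This molecule has a triazole at its centre, with a chlorofluorophenyl ring joined at C7 through C6 and a trifluoromethylphenyl ring joined at the other ring carbon. Here is the drawing: `[c:6]1([cH:8]cc(Cl)c[c:2]1[F:4])-[c:7]1[n:5]nc([n:1]1[CH3:9])-c1c(C(F)(F)F)cccc1`

B: Which part moves?

A: The moving part is C7-C6. No bond forms or breaks: this is a rotation about the bond linking two aromatic rings, through the plane.

B: What supplied the numbers?

A: Behind both geometries and energies stands a neural network potential, OrbMol v2.

B: What flanks the axis?

A: Of the four atoms beside the axis, N5 is bare, N1 bears a methyl group, C8 bears a hydrogen and C2 bears a fluorine. At the transition state N1 faces C8 and N5 faces C2.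

B: Which passage was left out?

A: The passage with N1 facing C2 was not computed.

B: The forecaster, working blind from the drawing, saw that the two sides of the triazole at C7 differed sharply, with a bulky methyl group on one side and an exposed lone pair on the other. In the flat form at issue, the forecaster pictured H8 pushing straight into the methyl group while the fluorine pointed at the lone pair of N5, and judged this the poorer flat arrangement, with no attraction to relieve either contact. Conjugation between the rings favoured flatness, the forecaster reasoned, but it seemed too weak to beat the methyl contact, so the minimum was taken to be clearly twisted, with the fluorine nudging the twist a little wider. The barrier was then built up from the contact between methyl and hydrogen, less the conjugation gained, plus the repulsion between fluorine and lone pair. The distant trifluoromethylphenyl ring was set aside as hardly relevant, and the chlorine was thought to tune the electronics only slightly.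

A: What did the calculation find for the twist?

B: Before the turn the angle between the two ring planes is about 45°, at the saddle point 3°, after the turn about 55°. The guess of 43° for the twist at the start was about 2° too narrow.

A: And the contacts?

B: Where N1 passes C8, H9···H8 closes to 2.09 Å in the transition structure. Where N5 passes C2, the nearest approach is N5···F4 at 2.63 Å.

A: What happens to the geometry around the axis?

B: C7-C6 keeps the value 1.47 Å from start to end. The angle N1-C7-C6 reads 127° at the saddle point, against 125° before the turn and 124° after the turn. At the saddle point the torsion N1-C7-C6-C2 comes to -177°.

A: What does the turn cost?

B: Gas-phase electronic energy is meant, counted from the starting form, unless said otherwise. The turn carries a 7.1 kcal/mol barrier in electronic energy. A single starting conformer lies behind the barrier. On the barrier in electronic energy the forecaster said 4.5 kcal/mol, which is 2.6 kcal/mol too low. Thermal terms give 8.3 kcal/mol as the free energy of activation at 298 K (low modes treated after Grimme).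

A: Where does the step end?

B: The step ends 2.4 kcal/mol above its start in electronic energy. In free energy at 298 K the end lies at 1.8 kcal/mol against the start. That leaves 4.7 kcal/mol in electronic energy for the reverse step.

A: What target stands behind these energies?

B: The potential approximates ωB97M-V/def2-TZVPD.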